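Here is the step for today, and I want you to keep the drawing in front of you: `C[N+:5](=[CH2:3])[N-:9]C(=O)C(F)(F)F.Fc1cc(F)cc([C:7]#[CH:1])c1>>C[N:5]1[CH2:3][CH:1]=[C:7](c2cc(F)cc(F)c2)[N:9]1C(=O)C(F)(F)F`.

The forecaster's first thought on seeing it was that the trifluoroacetyl group on N9 would draw electron density off that nitrogen. It reasoned that N9 would therefore be a poor nucleophile. Before we follow that line any further, let us read the drawing together. Partner A is `[CH2:3]=[N+:5](C)[N-:9]C(=O)C(F)(F)F`, which bears C3, N5 and N9, and partner B is `[CH:1]#[C:7]c1cc(F)cc(F)c1`, which bears C1 and C7. The step drawn here, read from left to right, is a 1,3-dipolar cycloaddition of an azomethine imine to an alkyne. In partner A, C3 is a methylene carbon with a double bond to N5, which carries the formal positive charge and a methyl group. N9 carries the formal negative charge. In partner B, C1 is the terminal carbon of the triple bond, and C7 bears the difluorophenyl ring. What must change? C3-C1 and N9-C7 are the two bonds that form, C3-N5 drops to a single bond, and the triple bond C1-C7 is drawn double on the right. The product contains a five-membered ring.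

So which end of partner A should lead the way? The forecaster reasoned that the positive N5 would leave the methylene carbon C3 as the more reactive end. On partner B, it judged that the terminal carbon C1 would be the more accessible position. It expected the difluorophenyl ring to shield C7. From these points the forecaster inferred that C3-C1 would be clearly shorter and more advanced than N9-C7. It pictured the acylated nitrogen and the aryl-bearing carbon approaching each other reluctantly.

What about the height of the barrier? The forecaster reasoned that the triple bond would have to bend on the way up. It also argued that the acyl group and the aryl group, both electron-poor, would offer no strongly complementary pairing. It concluded that these points would count against a low barrier. And where on the path should the transition state lie? The forecaster assumed that both forming bonds would stand well beyond their final lengths, and it concluded that the transition state would be early.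

Now let us open the calculation, and first I must fix a convention for you: unless the sentence names something else, read every energy as electronic energy at ωB97M-V/def2-TZVP on geometries from B3LYP-D3(BJ)/def2-SVP in the gas phase and every barrier as measured from the complex of the two partners. Start with the climb itself. The calculation gives a barrier that comes to 18.7 kcal/mol in electronic energy above the complex of the two partners at ωB97M-V/def2-TZVP//B3LYP-D3(BJ)/def2-SVP in the gas phase. The blind forecast of 18.0 kcal/mol for the barrier in electronic energy above the complex of the two partners at ωB97M-V/def2-TZVP//B3LYP-D3(BJ)/def2-SVP in the gas phase lies 0.7 kcal/mol under the calculated value and counts as a hit.

And the far end of the path? Past the saddle point, the calculation arrives at a reaction energy of -45.5 kcal/mol in electronic energy between the minima at the two ends of the path at ωB97M-V/def2-TZVP//B3LYP-D3(BJ)/def2-SVP in the gas phase. Does anything stop along the way? The path runs in one stage. Which pairing of frontier orbitals stands closer in energy? The gap from the HOMO of partner A to the LUMO of partner B at B3LYP-D3(BJ)/def2-SVP, 5.4 eV, is larger than the gap from the HOMO of partner B to the LUMO of partner A at B3LYP-D3(BJ)/def2-SVP, 4.7 eV.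

Now look at the geometry of the saddle point, one bond at a time. The optimised structure has a C3-C1 distance of 2.00 Å at the transition state. The forecast of 2.20 Å for C3-C1 is 0.20 Å longer than the calculated value. For comparison, the finished ring has a C3-C1 distance of 1.51 Å at the product end of the path.

Turn now to the nitrogen end. The same saddle point has an N9-C7 distance of 2.88 Å at the transition state. The forecast of 2.50 Å for N9-C7 is 0.38 Å shorter than the calculated value. Once the ring is closed, you find an N9-C7 distance of 1.43 Å at the product end of the path.

Distances are one measure, and electrons give you another. For the next numbers, by bond order is meant the Wiberg bond order in the IAO basis, by charge the IAO charge, at B3LYP-D3(BJ)/def2-SVP. At the saddle point the new bonds show a bond order of 0.43 for C3-C1 at the transition state and a bond order of 0.09 for N9-C7. The old bonds of the two partners stand at a bond order of 1.35 for C3-N5 and a bond order of 2.44 for C1-C7. Put on a common scale, C3-C1 stands at 43% of its change in bond order, and N9-C7 stands at 9% of its change in bond order. At the transition state, N9-C7 is less advanced than C3-C1.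

Has charge moved between the partners by this point? Partner A has taken up 0.06 e of charge at the transition state, and partner B has given up 0.06 e of charge at the transition state. Atom by atom, the carbon bearing the ring has -0.02 e on C7 at the reactant end of the path and 0.02 e on C7 at the transition state. At the methylene end the calculation has -0.18 e on C3 at the reactant end of the path and -0.15 e on C3 at the transition state.

Finally, where on the path does the saddle point stand? On average the two forming bonds stand at 26% of their change in bond order. The blind forecast that the transition state would be early holds: the transition state is early.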